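What the forecaster could see was the drawing and the list of changing bonds, along with the level of theory, the medium and what was asked; what it could not see was any number of the calculation. The reaction as drawn is `CC(C)(C)[NH2+:6][BH3-:9].[CH2:4]=[O:8]>>CC(C)(C)[NH:6][BH2:9].[CH3:4][OH:8]`. As drawn, from left to right, this step is a transfer of two hydrogens from an amine borane to a carbonyl group. Partner A is `[BH3-:9][NH2+:6]C(C)(C)C`, which bears B9, H6, N6 and H9, and partner B is `[CH2:4]=[O:8]`, which bears C4 and O8.

Read from the drawing, H9 leaves B9 and ends on C4, while H6 leaves N6 and ends on O8. So H9-C4 and H6-O8 form, and B9-H9 and H6-N6 break. In partner A the tert-butyl group is bonded to N6, which carries a formal positive charge, and B9 carries a formal negative one. B9 and N6 stay joined in the product, and C4 and O8 stay joined as well.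

The forecaster reasoned that the two transfers would reinforce each other. It thought the tert-butyl group on N6 would make the hydrogens on boron more hydridic and H6-N6 slightly less acidic, and it judged that these effects would roughly cancel. Formaldehyde was mistakenly thought to be the most reactive carbonyl acceptor possible; it is very reactive, but carbonyls with strongly electron-withdrawing groups can be more so. The forecaster concluded with a definite figure for the barrier above the complex.

For the transition state, the forecaster reasoned that a strongly exothermic step should place it before the midpoint. The forecaster argued that B9-H9 would have to stretch before H9-C4 was well formed. The forecaster guessed a length for each of these two bonds, expecting the forming bond to remain the longer one. The hydrogen transfer from N6 to O8 was expected to be less advanced. The forecaster concluded that these opposing pulls would leave a central transition state.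

With the forecast set out, the energies come next. What follows is electronic energy at ωB97M-V/def2-TZVP on geometries from B3LYP-D3(BJ)/def2-SVP in the gas phase wherever nothing else is named, with each barrier counted from the complex of the two partners. The calculation gives a barrier in electronic energy above the complex of the two partners at ωB97M-V/def2-TZVP//B3LYP-D3(BJ)/def2-SVP in the gas phase that comes to 9.9 kcal/mol. The blind forecast of 22.0 kcal/mol for the barrier in electronic energy above the complex of the two partners at ωB97M-V/def2-TZVP//B3LYP-D3(BJ)/def2-SVP in the gas phase lies 12.1 kcal/mol over the calculated value. For the step as a whole, the computed path has a reaction energy of -22.1 kcal/mol in electronic energy between the minima at the two ends of the path at ωB97M-V/def2-TZVP//B3LYP-D3(BJ)/def2-SVP in the gas phase. The geometry of the saddle point exacts a price from each partner: the electronic distortion energy of partner B at B3LYP-D3(BJ)/def2-SVP in the gas phase, 12.4 kcal/mol, is smaller than that of partner A, 17.3 kcal/mol. Against these costs stands an electronic interaction energy of -35.3 kcal/mol between the two distorted partners at the transition state at B3LYP-D3(BJ)/def2-SVP in the gas phase.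

The geometry can now be taken one bond at a time, beginning with the hydrogen that leaves boron. The optimised structures have B9-H9 measuring 1.23 Å at the reactant end of the path and B9-H9 measuring 1.38 Å at the transition state. The forecast of 1.38 Å for B9-H9 is exactly the calculated value and counts as a hit. On the carbon side of the same hydrogen come H9-C4 measuring 1.11 Å at the product end of the path and H9-C4 measuring 1.38 Å at the transition state. The forecast of 1.45 Å for H9-C4 is 0.07 Å longer than the calculated value and counts as a hit. The other moving hydrogen starts from H6-N6 measuring 1.03 Å at the reactant end of the path and stands at H6-N6 measuring 1.13 Å at the transition state. On the oxygen side of H6 the path ends with H6-O8 measuring 0.97 Å at the product end of the path, and the saddle point has H6-O8 measuring 1.40 Å at the transition state.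

Lengths alone leave open how much of each bond remains. The bond orders are of Wiberg's kind, in the IAO basis and the charges are IAO charges, at B3LYP-D3(BJ)/def2-SVP. The two bonds to H9 show a bond order of 0.51 for B9-H9 at the transition state and a bond order of 0.44 for H9-C4. The two bonds to H6 show a bond order of 0.62 for H6-N6 and a bond order of 0.26 for H6-O8. Between the heavier atoms stand a bond order of 1.40 for C4-O8 and a bond order of 0.92 for B9-N6. The charge on oxygen is given by O8 with a charge of -0.38 e at the reactant end of the path and O8 with a charge of -0.54 e at the transition state. On boron the corresponding pair is B9 with a charge of -0.36 e at the reactant end of the path and B9 with a charge of -0.18 e at the transition state.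

How far has each bond come? B9-H9 has made 47% of its change in bond order, and H9-C4 has made 45% of its change in bond order. B9-H9 and H9-C4 are about equally far along at the transition state. On the side of the other hydrogen, H6-N6 has made 27% of its change in bond order at the transition state, and H6-O8 has made 27% of its change in bond order. Along the path H6-O8 and H6-N6 change together. B9-H9 is further along than H6-N6 at the transition state. On average the four forming and breaking bonds stand at 37% of their change in bond order at the transition state. The path runs in one stage. The blind forecast that the transition state would be central does not hold: the saddle point is early.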